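`C[C:7](C)=[C:8]=O.CC(C)OC[C:3]#[CH:9]>>CC(C)OC[C:3]1=[CH:9][C:8](=O)[C:7]1(C)C`

`C[C:7](C)=[C:8]=O.FC[C:3]#[CH:9]>>C[C:7]1(C)[C:8](=O)[CH:9]=[C:3]1CF`

Each of the two reactions drawn here, read from left to right, is a [2+2] cycloaddition of a ketene with an alkyne to a cyclobutenone.

The one change between the two structures lies on the methylene carbon of the alkyne: that carbon bears an isopropoxy group in the isopropoxy member and a fluorine atom in the fluoro member. The methylene carbon is bonded to C3, a reacting atom, and takes part in no bond that forms; the changed group thus sits on the atom next to C3. The ketene is the same molecule in both members: C7 carries two methyl groups and is doubly bonded to C8, and C8 is doubly bonded to oxygen. Each alkyne is terminal, with a hydrogen on C9 and the methylene carbon on C3. In both members, two bonds form, C7-C3 and C8-C9, and no bond breaks outright. C7-C8 drops to a single bond. The triple bond C9-C3 of the alkyne stands as a double bond in the product. Each product has a four-membered ring. Within that ring, C8 is a ketone carbon and C7 holds both methyl groups. The methylene carbon with its group lies outside the ring, attached to C3.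

The numbers compared are electronic energies at B3LYP-D3(BJ)/def2-SVP; a gap is called only where it is larger than 1.0 kcal/mol; the geometries come from the gas phase for both media; the two barriers have the same kind of zero: the separated molecules.

In the gas phase one finds a barrier of 18.1 kcal/mol for the isopropoxy member and of 20.2 kcal/mol for the fluoro member; the gap is 2.1 kcal/mol, and the lower barrier is the isopropoxy member's.

The barriers in a conductor-like polarizable continuum model of toluene are 17.3 kcal/mol for the isopropoxy member and 19.2 kcal/mol for the fluoro member: the isopropoxy member has the lower barrier, by 1.9 kcal/mol.

The barriers move by -0.8 kcal/mol for the isopropoxy member and by -1.0 kcal/mol for the fluoro member between the gas phase and the conductor-like model of toluene; with its sign, as the fluoro member's barrier less the isopropoxy member's, the gap reads +2.1 kcal/mol and then +1.9 kcal/mol: a move of 0.2 kcal/mol.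

Across 66 counted pairs of 59 reactions in this class, by size, the median move is 0.8 kcal/mol for a barrier and 0.3 kcal/mol for a gap, and eight gaps of ten move by 0.8 kcal/mol or less; of the 57 pairs whose gap is called in the gas phase, the order in the conductor-like model of toluene is the same in 56, the reverse in none and too close to call in 1; this pair is one of those counted.

For a further pair of this class, carry the gap over from the gas phase to the conductor-like model of toluene unchanged and allow 0.8 kcal/mol, which covers eight cases of ten; against a gap's 0.3 kcal/mol, a barrier's own median move is 0.8 kcal/mol: twice as much or more; the 0.8 kcal/mol comes from the spread of the gaps' moves and says nothing of the error of the continuum model.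

Worked on this pair: a move of 0.2 kcal/mol, within the allowance of 0.8 kcal/mol; and the order stands: the lower barrier is the isopropoxy member's in the gas phase and in the conductor-like model of toluene.

How often such an estimate holds was counted on some computed cases of the class; for further cases it may hold less often.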